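`C/[CH:8]=[CH:4]/[CH:2]=[CH2:7].Clc1ccccc1[CH:9]=[O:6]`

The ring in which the bonds change at the saddle point holds six reacting atoms, C8, C4, C2, C7, O6 and C9, in the step `C/[CH:8]=[CH:4]/[CH:2]=[CH2:7].Clc1ccccc1[CH:9]=[O:6]>>C[C@@H:8]1[CH:4]=[CH:2][CH2:7][O:6][C@@H:9]1c1ccccc1Cl`. The step drawn here, read from left to right, is a hetero-Diels-Alder reaction of a diene with a heterodienophile. The diene `[CH2:7]=[CH:2]/[CH:4]=[CH:8]/C` is a chain of four carbons, C8, C4, C2 and C7, with double bonds at C8-C4 and C2-C7 and a methyl group on C8. In the heterodienophile `[O:6]=[CH:9]c1ccccc1Cl`, C9 carries the chlorophenyl group and a double bond to O6. Two bonds form, C8-C9 and C7-O6. The bond C9-O6 drops to a single bond, as do C8-C4 and C2-C7, while C4-C2 rises to a double bond. C7 ends up joined to O6 and C8 to C9, so a six-membered ring closes. The product `C[C@@H:8]1[CH:4]=[CH:2][CH2:7][O:6][C@@H:9]1c1ccccc1Cl` holds the methyl group on C8 and the chlorophenyl group on C9. The saddle point has the endo shape.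

The saddle point and the minima on both sides were optimised at B3LYP-D3(BJ)/def2-SVP, and every other level discussed here is a single point on that one set of geometries. The discussion covers this one saddle point and sets no level above another. How high is the barrier at the level of the geometry? What do the single points give for the barrier and the reaction energy, and how large is each shift against the geometry's own level?

Unless something else is named, barriers are counted from the separated molecules and given in electronic energy, in the gas phase, at B3LYP-D3(BJ)/def2-SVP. The calculation arrives at a barrier of 19.3 kcal/mol above the separated molecules, in electronic energy at B3LYP-D3(BJ)/def2-SVP in the gas phase. For the two sides of the step, the same level has a reaction energy that comes to -22.9 kcal/mol between the separate, relaxed molecules of the two sides, in electronic energy at B3LYP-D3(BJ)/def2-SVP in the gas phase.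

The next level keeps the basis set and leaves the dispersion term out. Its single point yields a barrier of 30.8 kcal/mol above the separated molecules, in electronic energy at B3LYP/def2-SVP//B3LYP-D3(BJ)/def2-SVP in the gas phase. Beside that barrier stands a reaction energy that comes to -13.5 kcal/mol between the separate, relaxed molecules of the two sides, in electronic energy at B3LYP/def2-SVP//B3LYP-D3(BJ)/def2-SVP in the gas phase. At B3LYP-D3(BJ)/def2-SVP, in electronic energy, the D3(BJ) dispersion term lowers the barrier, counted from the separated molecules, by 11.5 kcal/mol.

Now the basis set changes as well, and the dispersion term stays out. This single point yields a barrier of 30.7 kcal/mol above the separated molecules, in electronic energy at B3LYP/6-31G(d)//B3LYP-D3(BJ)/def2-SVP in the gas phase. With it comes a reaction energy that comes to -13.0 kcal/mol between the separate, relaxed molecules of the two sides, in electronic energy at B3LYP/6-31G(d)//B3LYP-D3(BJ)/def2-SVP in the gas phase. Going from B3LYP-D3(BJ)/def2-SVP to B3LYP/6-31G(d)//B3LYP-D3(BJ)/def2-SVP, in electronic energy in the gas phase, raises the barrier, counted from the separated molecules, by 11.4 kcal/mol.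

Two levels with other functionals remain, and both use one basis set. The earlier of the two in this account has a barrier of 20.5 kcal/mol above the separated molecules, in electronic energy at PBE0-D3(BJ)/def2-TZVP//B3LYP-D3(BJ)/def2-SVP in the gas phase. Its single point also yields a reaction energy that comes to -26.3 kcal/mol between the separate, relaxed molecules of the two sides, in electronic energy at PBE0-D3(BJ)/def2-TZVP//B3LYP-D3(BJ)/def2-SVP in the gas phase. Going from B3LYP-D3(BJ)/def2-SVP to PBE0-D3(BJ)/def2-TZVP//B3LYP-D3(BJ)/def2-SVP, in electronic energy in the gas phase, raises the barrier, counted from the separated molecules, by 1.2 kcal/mol.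

The last single point yields a barrier of 25.2 kcal/mol above the separated molecules, in electronic energy at ωB97M-V/def2-TZVP//B3LYP-D3(BJ)/def2-SVP in the gas phase. For the two sides of the step it has a reaction energy that comes to -25.3 kcal/mol between the separate, relaxed molecules of the two sides, in electronic energy at ωB97M-V/def2-TZVP//B3LYP-D3(BJ)/def2-SVP in the gas phase. Going from B3LYP-D3(BJ)/def2-SVP to ωB97M-V/def2-TZVP//B3LYP-D3(BJ)/def2-SVP, in electronic energy in the gas phase, raises the barrier, counted from the separated molecules, by 5.9 kcal/mol.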